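Drawn out, the reactant `NC(=O)[C:1](=[CH2:9])[CH2:6][CH2:5][C:2](C(N)=O)=[CH2:7]` is a chain of six carbons: a terminal methylene C9 doubly bonded to C1, then the saturated pair C6 and C5, then C2 doubly bonded to its own terminal methylene C7. Each of the two inner alkene carbons, C1 and C2, bears a primary amide group. The four remaining reacting carbons carry only hydrogen.

What must happen to reach `NC(=O)[C:1]([CH2:9][CH2:7][C:2](C(N)=O)=[CH2:5])=[CH2:6]`? The two methylene ends are joined, and C9-C7 forms. In the middle of the chain C6-C5 breaks. The double bonds change places: C9-C1 drops to a single bond and C1-C6 rises to a double bond. On the other side C2-C7 drops to a single bond and C5-C2 rises to a double bond. The amide groups stay on C1 and C2 throughout.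

What is the product, once the labels are taken away? It is `C=C(CCC(=C)C(N)=O)C(N)=O`, the same molecule as the reactant, with the carbons in exchanged roles.

What shape does the saddle point have? In the optimised structure the reacting atoms C1, C9, C7, C2, C5 and C6 form a ring of six atoms, in a chair shape. That geometry, and the minima on both sides of it, were located at B3LYP-D3(BJ)/def2-SVP in the gas phase. The remaining levels are single points on these structures.

How high is the barrier, and what number does each of the levels attach to this one saddle point? A convention comes before the energies: unless something else is named, an energy here is an electronic energy at B3LYP-D3(BJ)/def2-SVP in the gas phase, and a barrier is counted from the reactant at its lowest located minimum.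

Taking the levels by name, with the two basis sets of one method ahead of the others, the barrier in electronic energy above the reactant at its lowest located minimum in the gas phase, always with the saddle point and the minima on both sides as optimised at B3LYP-D3(BJ)/def2-SVP, comes to 28.3 kcal/mol at B3LYP-D3(BJ)/def2-SVP, 28.6 kcal/mol at B3LYP-D3(BJ)/def2-TZVP, 30.0 kcal/mol at M06-2X/6-31G(d) and 31.4 kcal/mol at ωB97X-D/def2-SVP.

What does the exchange of roles leave for the reaction energy? The geometry's own level yields a reaction energy in electronic energy between the separate, relaxed molecules of the two sides at B3LYP-D3(BJ)/def2-SVP in the gas phase that comes to 0.0 kcal/mol.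

How do the single points stand against the geometry's own level? With the triple-zeta basis, set against B3LYP-D3(BJ)/def2-SVP, B3LYP-D3(BJ)/def2-TZVP//B3LYP-D3(BJ)/def2-SVP moves the barrier, counted from the reactant at its lowest located minimum, by 0.2 kcal/mol, which counts as about the same, both in electronic energy in the gas phase.

Next in the order of names, set against B3LYP-D3(BJ)/def2-SVP, M06-2X/6-31G(d)//B3LYP-D3(BJ)/def2-SVP raises the barrier, counted from the reactant at its lowest located minimum, by 1.6 kcal/mol, both in electronic energy in the gas phase.

For the remaining level, set against B3LYP-D3(BJ)/def2-SVP, ωB97X-D/def2-SVP//B3LYP-D3(BJ)/def2-SVP raises the barrier, counted from the reactant at its lowest located minimum, by 3.1 kcal/mol, both in electronic energy in the gas phase.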